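`C[C:9](C)=[N+:3]=[N-:2].CCC(=O)[C:7](C)=[CH2:1]`

Before any energy, what is actually drawn? The diazo compound `C[C:9](C)=[N+:3]=[N-:2]` is the same in all four members: C9 carries two methyl groups and is bonded to N3, and N3 is bonded to the terminal N2. The alkene changes, though part of it stays put. C1 is a bare methylene end, and C7 bears one methyl group plus the group that varies. The propanoyl member is drawn as `C[C:9](C)=[N+:3]=[N-:2].CCC(=O)[C:7](C)=[CH2:1]>>CCC(=O)[C@:7]1(C)[N:2]=[N:3][C:9](C)(C)[CH2:1]1`.

What has to happen is the same throughout. C9-C1 forms and N2-C7 forms. C9-N3 drops to a single bond, and C1-C7 drops to a single bond. The ring as drawn in the product holds five atoms: C1, C7, N2, N3 and C9.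

What differs sits on C7 alone, directly on one of the atoms that takes up a new bond. In the propanoyl member, `[CH2:1]=[C:7](C)C(=O)CC`, C7 is bonded straight to a carbonyl carbon. In the cyclobutyl member, `[CH2:1]=[C:7](C)C1CCC1`, C7 is bonded to a carbon of a four-membered ring, and that carbon has two further ring carbons on it. In the propyl member, `[CH2:1]=[C:7](C)CCC`, C7 is bonded to the methylene of an open chain. In the (methoxycarbonyl)methyl member, `[CH2:1]=[C:7](C)CC(=O)OC`, a methylene stands between C7 and the ester group. So the drawings give three sorts: a carbonyl directly on C7, a carbonyl one carbon removed, and no carbonyl at all.

What ranking could be drawn from the structures alone? The forecaster reasoned that the barrier would depend mainly on how electron-poor the alkene would be at C1. It reasoned that the ketone carbonyl of the propanoyl member would pull electron density out of the double bond and give by far the lowest barrier. The forecaster expected that the ester of the (methoxycarbonyl)methyl member would act only through a weak inductive pull and would come second. The forecaster judged that propyl and cyclobutyl would both donate into the alkene and would stand above the ester member. It argued that cyclobutyl would bring two further ring carbons close to C7 and that it would stand highest with propyl just below.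

A ranking can only be tested on a stated energy scale, and that scale has to be fixed before any barrier counts. What follows is electronic energy at ωB97M-V/def2-TZVP on geometries from B3LYP-D3(BJ)/def2-SVP in the gas phase, with each barrier counted from the separated molecules, wherever nothing else is named. The blind forecast that the barriers would rise in the order the propanoyl member, the (methoxycarbonyl)methyl member, the propyl member and the cyclobutyl member holds as far as the calculation tells them apart: in rising order of the barrier in electronic energy above the separated molecules at ωB97M-V/def2-TZVP//B3LYP-D3(BJ)/def2-SVP in the gas phase: the propanoyl member, 5.4 kcal/mol; the (methoxycarbonyl)methyl member, 11.6 kcal/mol; the cyclobutyl member, 12.7 kcal/mol, and the propyl member, 13.3 kcal/mol, about the same. Across the four alkenes, the calculation spans a range of 7.9 kcal/mol between the lowest and the highest value of the barrier in electronic energy above the separated molecules at ωB97M-V/def2-TZVP//B3LYP-D3(BJ)/def2-SVP in the gas phase in the series.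

A sceptic will want to see more than barriers. What does each member give overall, from the separate molecules to the closed ring? In rising order of the reaction energy in electronic energy between the separate, relaxed molecules of the two sides at ωB97M-V/def2-TZVP//B3LYP-D3(BJ)/def2-SVP in the gas phase: the (methoxycarbonyl)methyl member, -45.1 kcal/mol, and the cyclobutyl member, -45.0 kcal/mol, and the propyl member, -44.4 kcal/mol, about the same; the propanoyl member, -42.5 kcal/mol.

Then the saddle point itself, where two kinds of quantity come in. The bond orders are of Wiberg's kind, in the IAO basis and the charges are IAO charges, at B3LYP-D3(BJ)/def2-SVP. Where on the path does it stand? The transition state is early in all four members.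

Position alone leaves the geometry open, so each new bond has to be asked about separately. Take the distance C9-C1 at the transition state. In rising order of the length of C9-C1 at the transition state: the propanoyl member, 2.18 Å, and the (methoxycarbonyl)methyl member, 2.19 Å, about the same; the cyclobutyl member, 2.26 Å, and the propyl member, 2.26 Å, about the same. Does this distance go with the barrier?

Among the four members, in every pair that differs in both, the lower barrier in electronic energy above the separated molecules at ωB97M-V/def2-TZVP//B3LYP-D3(BJ)/def2-SVP in the gas phase goes with the shorter C9-C1 distance at the transition state; in one further pair the barrier differs though that distance does not.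

And the other new bond, N2-C7? In rising order of the length of N2-C7 at the transition state: the cyclobutyl member, 2.31 Å, and the propyl member, 2.31 Å, about the same; the (methoxycarbonyl)methyl member, 2.38 Å; the propanoyl member, 2.46 Å. Does this second distance go with the barrier?

Among the four members, in every pair that differs in both, the lower barrier in electronic energy above the separated molecules at ωB97M-V/def2-TZVP//B3LYP-D3(BJ)/def2-SVP in the gas phase goes with the longer N2-C7 distance at the transition state.

The propanoyl member deserves a separate look at its two new bonds. At the transition state of the propanoyl member, C9-C1 is further along than N2-C7.

Distances are one measure, and the charges on the reacting atoms are another. Begin with the methylene end of the alkene. In rising order of the charge on C1 at the transition state: the cyclobutyl member, -0.32 e, and the propyl member, -0.32 e, and the (methoxycarbonyl)methyl member, -0.30 e, about the same; the propanoyl member, -0.26 e. The carbon that bears the varied group comes next. In rising order of the charge on C7 at the transition state: the propanoyl member, -0.07 e; the (methoxycarbonyl)methyl member, 0.00 e, and the cyclobutyl member, 0.01 e, and the propyl member, 0.01 e, about the same. The terminal nitrogen of the diazo compound remains to be asked about. In rising order of the charge on N2 at the transition state: the (methoxycarbonyl)methyl member, -0.14 e, and the cyclobutyl member, -0.13 e, and the propyl member, -0.13 e, about the same; the propanoyl member, -0.10 e.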